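Bonds to make and give up, from `CC[C:7](C)=[N+:2]=[N-:8].O=C[CH:3]=[CH2:6]>>CC[C@@:7]1(C)[N:2]=[N:8][C@H:3](C=O)[CH2:6]1`: C7-C6 and N8-C3 form, C7-N2 drops to a single bond, and C6-C3 drops to a single bond. As drawn, from left to right, this step is a 1,3-dipolar cycloaddition of a diazo compound to an alkene.

On the left, `CC[C:7](C)=[N+:2]=[N-:8]` is the diazo compound. C7 is its carbon end and carries a methyl group and an ethyl group. N2 is the middle nitrogen, with the formal plus charge, and N8 is the terminal nitrogen, with the formal minus charge. Its partner `[CH2:6]=[CH:3]C=O` is the alkene, and also an aldehyde. C3 is the alkene carbon that carries the aldehyde group and one hydrogen, and C6 is the methylene end. On the right stands one neutral molecule, `CC[C@:7]1(C)[CH2:6][C@@H:3](C=O)[N:8]=[N:2]1`, with a ring of five atoms: C7, N2, N8, C3 and C6. N2 and N8 carry no formal charge in it. C7 is bonded to N2, C6, the methyl carbon and the ethyl carbon. C3 is bonded to N8, C6, the aldehyde carbon and a hydrogen. Both C7 and C3 are drawn as stereocentres.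

Electronic energies in the gas phase are used throughout; a reaction energy is the difference between the separate, relaxed molecules of the two sides; the geometries come from B3LYP-D3(BJ)/def2-SVP and stay the same at both levels. For this step the calculation gives a reaction energy of -34.2 kcal/mol at B3LYP-D3(BJ)/def2-SVP and of -29.6 kcal/mol at B3LYP-D3(BJ)/def2-TZVP; the shift is +4.6 kcal/mol. In this class, with 719 steps counted, shifts run from +3.8 kcal/mol to +6.3 kcal/mol in eight cases of ten, with a median of +4.7 kcal/mol; among those counted, this step lies inside that span. On a further step of the class, its reaction energy at B3LYP-D3(BJ)/def2-SVP plus 4.7 kcal/mol stands for the one at B3LYP-D3(BJ)/def2-TZVP, usually to within 1.6 kcal/mol, as far as that span reaches from the median; such a margin covers the move from one level to the other and says nothing of the error left at the second. Worked on this step, -34.2 kcal/mol plus 4.7 kcal/mol makes -29.5 kcal/mol, against -29.6 kcal/mol at B3LYP-D3(BJ)/def2-TZVP; the difference, 0.1 kcal/mol, is inside the margin.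

How often such an estimate holds was counted on some computed cases of the class; for further cases it may hold less often.

B3LYP-D3(BJ)/def2-TZVP puts this step's reaction energy too high: on the same geometries ωB97M-V/def2-TZVP gives -41.2 kcal/mol.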